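`COC(=O)[c:6]1oc(=O)[cH:8][cH:9][cH:5]1.CO[C:4]#[C:1]C`

Two bonds have to be made, C8-C1 and C6-C4, and none has to be broken outright, in the reaction as drawn: `COC(=O)[c:6]1oc(=O)[cH:8][cH:9][cH:5]1.CO[C:4]#[C:1]C>>COC(=O)[C@@:6]12OC(=O)[C@@H:8]([CH:9]=[CH:5]1)[C:1](C)=[C:4]2OC`.

As drawn, from left to right, this step is a Diels-Alder reaction of a 2-pyrone with an alkyne.

The pyrone is a six-membered ring of five carbons and one oxygen, running C6, ring oxygen, carbonyl carbon, C8, C9, C5 and back to C6. Written with localized bonds, it has double bonds at C5-C6 and C8-C9, with C9-C5 as the single bond between them. C6 bears the methyl ester group and is bonded to the ring oxygen. C8 is bonded to the ring carbonyl carbon and carries one hydrogen, and C9 and C5 carry one hydrogen each. The alkyne has two different ends on its triple bond, C1-C4: C4 bears a methoxy group and C1 a methyl group. The pairing as drawn joins the methoxy-bearing C4 to the ester-bearing C6, and the methyl-bearing C1 to C8.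

In the same step as C8-C1 and C6-C4 form, C5-C6 drops to a single bond, C8-C9 drops to a single bond, C9-C5 rises to a double bond, and C1-C4 drops to a double bond. New in the product is a six-membered carbon ring made of C6, C5, C9, C8, C1 and C4. C6 and C8 are now bridgeheads, linked by three bridges of two atoms each: the ring oxygen with the carbonyl carbon, C5 with C9, and C4 with C1. C6 now bears the ester group, the ring oxygen, C5 and C4, and C8 bears its hydrogen, the carbonyl carbon, C9 and C1.

Both barriers count from the separated molecules, at B3LYP-D3(BJ)/def2-SVP, with geometries and harmonic frequencies of that level, as ideal gases at 298.15 K and 1 atm each; in this class two molecules meet at the saddle point. From electronic to Gibbs free energy a barrier adds three changes: zero-point energy, thermal enthalpy, and entropy times minus the temperature. 17.9 kcal/mol in electronic energy, 33.2 kcal/mol in free energy: a correction of +15.3 kcal/mol. The entropy term alone comes to +15.2 kcal/mol: at the saddle point two molecules move as one unit, and free motion has turned into vibration. 157 reactions of the class are counted: their median correction is +13.5 kcal/mol, and four of five run from +12.4 kcal/mol to +14.8 kcal/mol; here it lies over that range. Adding 13.5 kcal/mol to the electronic barrier of each of these reactions gave the one in free energy to within 1.3 kcal/mol in at least four cases in five: the margin to keep. This reaction's own sum, 31.4 kcal/mol, misses the computed 33.2 kcal/mol by 1.8 kcal/mol: outside the margin.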